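`CCC[C:7](COC)=[O+:3][BH3-:1]`

C7 carries a propyl chain and a methoxymethyl group and is doubly bonded to O3, and O3 is in turn bonded to boron: `CCC[C:7](COC)=[O+:3][BH3-:1]>>CCC[C@H:7](COC)[O:3][BH2:1]`. The step drawn here, read from left to right, is a hydride shift from boron to carbon in the Lewis adduct of a borane and a carbonyl compound. On the left stands a ketone whose oxygen, O3, is tied to a borane: O3 bears the formal plus charge, while B1 bears the formal minus charge and three hydrogens, H1 among them. On the right stands an alkoxyborane with no formal charge on any atom, in which O3 links C7 to B1 and B1 has two hydrogens. H1 passes from boron to carbon: B1-H1 breaks, and H1-C7 is the new bond. C7-O3 drops to a single bond. On the product side C7 holds four different groups, namely propyl, methoxymethyl, the former H1 and O3, and the drawing gives this stereocentre one definite configuration.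

All energies are electronic energies in the gas phase; by reaction energy is meant the difference between the reactant and the product, each at its lowest located minimum; both levels are run on one set of geometries, from B3LYP-D3(BJ)/def2-SVP. For this step the calculation gives a reaction energy of -31.8 kcal/mol at B3LYP-D3(BJ)/def2-SVP and of -31.4 kcal/mol at B3LYP-D3(BJ)/def2-TZVP: the reaction energy shifts by +0.4 kcal/mol. Within the class, over 253 counted steps, the median shift is +1.1 kcal/mol, with eight of ten between +0.3 kcal/mol and +1.5 kcal/mol; this step is among those counted and lies inside that span. On a further step of the class, its reaction energy at B3LYP-D3(BJ)/def2-SVP plus 1.1 kcal/mol stands for the one at B3LYP-D3(BJ)/def2-TZVP, give or take 0.8 kcal/mol (how far that span reaches from its median); that margin is on the change of level alone. For this step the rule yields -31.8 kcal/mol plus 1.1 kcal/mol, that is -30.7 kcal/mol; at B3LYP-D3(BJ)/def2-TZVP the calculation gives -31.4 kcal/mol; the two values lie 0.7 kcal/mol apart, inside the margin.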